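`C[C:3]#[CH:8].C1CCC([S:9][OH:5])C1>>C[C:3](=[CH2:8])[S@:9](C1CCCC1)=[O:5]`

`C[C:3]#[CH:8].CCC[S:9][OH:5]>>CCC[S@:9]([C:3](C)=[CH2:8])=[O:5]`

The two reactions shown share their class: either one, taken from left to right as drawn, is a syn addition of a sulfenic acid to an alkyne over five centres, giving the vinyl sulfoxide.

The cyclopentyl member and the propyl member start from the same alkyne, `[CH:8]#[C:3]C`, whose triple bond joins C3, which carries a methyl group, to the terminal carbon C8, which carries one hydrogen. The second molecule on the left-hand side is the sulfenic acid, `C1CCC([S:9][OH:5])C1` in the cyclopentyl member and `CCC[S:9][OH:5]` in the propyl member; in each, sulfur S9 is bound to oxygen O5, and O5 carries hydrogen H5. The right-hand side holds one molecule, the vinyl sulfoxide: `C[C:3](=[CH2:8])[S@:9](C1CCCC1)=[O:5]` in the cyclopentyl member and `CCC[S@:9]([C:3](C)=[CH2:8])=[O:5]` in the propyl member. In both reactions, two bonds are present on the right-hand side that are absent on the left-hand side: the new bonds C8-H5 and C3-S9. O5-H5 is lost. C8-C3 is triple on the left-hand side and double on the right-hand side, and the sulfur-oxygen link is drawn single on the left-hand side and double on the right-hand side. The one group that differs is a saturated ring of five carbons in the cyclopentyl member and an unbranched chain of three carbons in the propyl member. On both sides of each reaction this group is bound directly to S9, an atom whose bonds change.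

Gas phase and electronic energy are common to the four reaction energies; right-hand side less left-hand side, taken between the separate, relaxed molecules of the two sides: that is either member's reaction energy; the four numbers rest on the structures optimised at B3LYP-D3(BJ)/def2-SVP; which member has the lower, that is the more negative, reaction energy is said only for differences above 1.0 kcal/mol. At B3LYP-D3(BJ)/def2-SVP the reaction energy of the cyclopentyl member is -27.5 kcal/mol and that of the propyl member -25.4 kcal/mol: the cyclopentyl member is lower in reaction energy by 2.1 kcal/mol. At B3LYP-D3(BJ)/def2-TZVP, -32.5 kcal/mol is computed as the reaction energy of the cyclopentyl member, -31.7 kcal/mol as that of the propyl member; neither is named as the lower, since 0.8 kcal/mol is too close to call. Subtracting the cyclopentyl member's reaction energy from the propyl member's gives the energy of a formal exchange: the propyl member's reaction forwards, the cyclopentyl member's backwards. The step from B3LYP-D3(BJ)/def2-SVP to B3LYP-D3(BJ)/def2-TZVP changes the reaction energy of the cyclopentyl member by -5.0 kcal/mol and that of the propyl member by -6.3 kcal/mol; the difference between the two changes by 1.3 kcal/mol, from +2.1 kcal/mol to +0.8 kcal/mol. In this class, where 217 pairs of 172 reactions are counted, a pair's difference changes by a median of 0.4 kcal/mol, against 5.9 kcal/mol for a reaction energy alone, both as sizes; in eight pairs out of ten the change is 1.2 kcal/mol or less; for the 144 pairs that can be ranked at B3LYP-D3(BJ)/def2-SVP, the ranking at B3LYP-D3(BJ)/def2-TZVP is the same in 120, reversed in none and too close to call in 24; this pair is part of that count. Given a further pair from this class, carry the difference at B3LYP-D3(BJ)/def2-SVP over unchanged; eight times out of ten the difference at B3LYP-D3(BJ)/def2-TZVP lies within 1.2 kcal/mol of that; of the 144 ranked pairs the ranking survives in 120; single reaction energies are shifted at least twice as much, 5.9 kcal/mol against 0.4 kcal/mol in the median; the accuracy of either level is not what these counts test. This pair: a change of 1.3 kcal/mol in the difference, outside the 1.2 kcal/mol that covers eight pairs in ten; at B3LYP-D3(BJ)/def2-SVP the lower reaction energy belongs to the cyclopentyl member; at B3LYP-D3(BJ)/def2-TZVP the call is too close.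

How often such an estimate holds was counted on some computed cases of the class; for further cases it may hold less often.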